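`C/[CH:5]=[CH:9]/[CH2:2][CH2:3]/[CH:1]=[CH:7]/C1OCCO1`

The ring where the bonds change: six atoms at the saddle point, arranged as a chair, namely C5, C9, C2, C3, C1 and C7. Here is the reaction with its labels: `C/[CH:5]=[CH:9]/[CH2:2][CH2:3]/[CH:1]=[CH:7]/C1OCCO1>>C[C@@H:5]([CH:9]=[CH2:2])[C@@H:7](C1OCCO1)[CH:1]=[CH2:3]`.

Left side, atom by atom. C5 carries a methyl group and is double-bonded to C9. C9 is joined to the methylene carbon C2, C2 to the methylene carbon C3, and C3 to C1, which is double-bonded to C7. C7 carries the acetal carbon of a five-membered ring made of three carbons and two oxygens. Both double bonds are drawn trans. So the six labelled carbons make an open chain with a double bond at each end, and C2-C3 is the single bond in its middle.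

Right side. The two ends of that chain are now bonded to each other, and the old middle has come apart. Bond by bond: C5-C7 forms and C2-C3 breaks. C9-C2 rises to a double bond, and so does C3-C1. C5-C9 drops to a single bond, and so does C1-C7. That makes one bond formed, one broken and four changing order, all of them inside the six labelled atoms. The acetal ring and the methyl group stay as they are, attached to the same carbons, and these two carbons are now neighbours.

Worth noting for later: the product is an open chain again. Read from C2, it runs C2, C9, C5, C7, C1, C3, with a double bond at each end, so the new chain has the same kind of pattern as the old one. C5 now bears a methyl group, a hydrogen, C9 and C7. C7 bears the acetal ring, a hydrogen, C1 and C5. Each has four different groups, and the product is drawn with a defined configuration at both.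

Energies are electronic, at B3LYP-D3(BJ)/def2-SVP; the barrier is counted from the minimum at the reactant end of the path; each number in a solvent rests on single points at the gas-phase geometries and is set against the gas phase; 0.5 kcal/mol or less counts as about the same. For the chair saddle point the calculation finds a barrier of 35.5 kcal/mol in the gas phase. With the conductor-like model, acetonitrile raises the barrier by 0.3 kcal/mol; toluene raises it by 0.1 kcal/mol: both count as about the same as in the gas phase. With SMD, acetonitrile raises the barrier by 0.9 kcal/mol; toluene raises it by 1.0 kcal/mol. Between the conductor-like model and SMD the barrier differs most for toluene: by 0.9 kcal/mol, SMD's being the higher. Charges are IAO charges. The labelled atoms are the six chain carbons as drawn, where C5-C7 forms, C2-C3 breaks, C9-C2 and C3-C1 rise to double bonds, and C5-C9 and C1-C7 drop to single bonds. At the transition state the labelled atoms bear about as much charge, signs aside, as at the reactant end of the path. In every 100 steps computed alike whose labelled atoms bear about as much charge, signs aside, at the transition state, acetonitrile in the conductor-like model lowers the barrier in 51, raises it in 16 and leaves it about the same in 33: this step belongs to the 33 with about the same barrier; in SMD acetonitrile raises this step's barrier.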